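`FC(F)(F)/[CH:7]=[CH:8]/[CH:2]=[CH2:3].C[C:6](C=O)=[CH2:5]`

The ring to keep in mind has six atoms, C3, C2, C8, C7, C6 and C5, and it comes from this reaction: `FC(F)(F)/[CH:7]=[CH:8]/[CH:2]=[CH2:3].C[C:6](C=O)=[CH2:5]>>C[C@@:6]1(C=O)[C@H:7](C(F)(F)F)[CH:8]=[CH:2][CH2:3][CH2:5]1`. One partner is `[CH2:3]=[CH:2]/[CH:8]=[CH:7]/C(F)(F)F`, with the trifluoromethyl group on C7 and a methylene end at C3. The other is `[CH2:5]=[C:6](C)C=O`, where C6 carries a methyl group and the formyl group, and C5 is a methylene end. Reading the drawing: C3-C5 forms, and C7-C6 is the other new bond. C2-C8 rises to a double bond. C3-C2, C8-C7 and C5-C6 each drop to a single bond. The drawn product contains a six-membered carbon ring, with its one remaining double bond at C8-C2. As drawn, from left to right, this step is a Diels-Alder reaction. The transition state used here is endo, with formyl as the reference group, and s-cis.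

There is one saddle point, so how many numbers can be called its barrier? Which kind of energy is meant, and where does the count start? Note for later: always write down both.

My home convention is this: the setting, unless another is named: electronic energy, ωB97M-V/def2-TZVP//B3LYP-D3(BJ)/def2-SVP, the gas phase, with a barrier measured from the separated molecules. Under it, the calculation gives a barrier of 19.5 kcal/mol at ωB97M-V/def2-TZVP//B3LYP-D3(BJ)/def2-SVP in the gas phase, in electronic energy, above the separated molecules.

Now I walk through the kinds of energy, keeping the separated molecules as the zero. With zero-point energy included, the count is a barrier of 21.4 kcal/mol at ωB97M-V/def2-TZVP//B3LYP-D3(BJ)/def2-SVP in the gas phase, in electronic energy with zero-point energy, above the separated molecules. Enthalpy comes next, with a barrier of 20.6 kcal/mol at ωB97M-V/def2-TZVP//B3LYP-D3(BJ)/def2-SVP in the gas phase, in enthalpy, above the separated molecules. The free-energy entry is a barrier of 34.9 kcal/mol at ωB97M-V/def2-TZVP//B3LYP-D3(BJ)/def2-SVP in the gas phase, in free energy (harmonic, 1 atm), above the separated molecules. Switching the standard state gives a barrier of 33.0 kcal/mol at ωB97M-V/def2-TZVP//B3LYP-D3(BJ)/def2-SVP in the gas phase, in free energy (harmonic, 1 M), above the separated molecules.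

The treatment of low modes after Grimme places each vibration's entropy between that of a harmonic oscillator and that of a free rotor, nearer the rotor the softer the vibration, while zero-point energy and enthalpy stay harmonic. This treatment yields a barrier of 35.6 kcal/mol at ωB97M-V/def2-TZVP//B3LYP-D3(BJ)/def2-SVP in the gas phase, in free energy (low modes after Grimme, 1 atm), above the separated molecules. With the other standard state, it yields a barrier of 33.7 kcal/mol at ωB97M-V/def2-TZVP//B3LYP-D3(BJ)/def2-SVP in the gas phase, in free energy (low modes after Grimme, 1 M), above the separated molecules.

Next question: what happens when the zero moves to the complex of the two partners? The calculation has a barrier of 18.7 kcal/mol at ωB97M-V/def2-TZVP//B3LYP-D3(BJ)/def2-SVP in the gas phase, in electronic energy, above the complex of the two partners. The free-energy counterpart is a barrier of 23.0 kcal/mol at ωB97M-V/def2-TZVP//B3LYP-D3(BJ)/def2-SVP in the gas phase, in free energy (harmonic, 1 atm), above the complex of the two partners. With the Grimme treatment, the entry is a barrier of 22.0 kcal/mol at ωB97M-V/def2-TZVP//B3LYP-D3(BJ)/def2-SVP in the gas phase, in free energy (low modes after Grimme, 1 atm), above the complex of the two partners.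

One more entry concerns the distance between the two zeros at the geometry level. There, counted from the complex of the two partners the barrier in electronic energy at B3LYP-D3(BJ)/def2-SVP in the gas phase is 1.6 kcal/mol higher than counted from the separated molecules. Keep basis-set superposition in mind: with a double-zeta basis, partners that sit close use each other's basis functions, so the complex and the saddle point both come out a few kcal/mol too low relative to the separated molecules.

Finally, where does the step lead? The step shows a reaction energy of -32.7 kcal/mol at B3LYP-D3(BJ)/def2-SVP in the gas phase, in electronic energy, between the minima at the two ends of the path. It also shows a reaction energy of -36.3 kcal/mol at ωB97M-V/def2-TZVP//B3LYP-D3(BJ)/def2-SVP in the gas phase, in electronic energy, between the minima at the two ends of the path.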